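In `CN(C)C(=O)[C:11]1=[CH:3][CH2:4][C:1](C)=[CH:7][CH2:8]1>>CN(C)C(=O)[c:11]1[cH:8][cH:7][c:1](C)[cH:4][cH:3]1.[H][H]`, you have to make H8-H4 and break H8-C8 and C4-H4. As drawn, from left to right, this step is a loss of dihydrogen from a cyclohexa-1,4-diene to an arene. What is the reactant? It is a six-membered carbon ring with its double bonds at C7-C1 and C3-C11. Where do the reacting hydrogens sit? H4 is on C4 and H8 is on C8, and each of these ring carbons is a methylene carbon that bears one further hydrogen. C4 stands between C1 and C3, and C8 stands between C7 and C11, which places C4 and C8 across the ring from each other. What do the neighbours carry? C1 bears a methyl group, and C11 bears the dimethylamide group through its carbonyl carbon. What is new in the product? You get an arene ring: C8-C7, C8-C11, C1-C4 and C4-C3, drawn single in the reactant, gain double-bond character, C7-C1 and C3-C11 end as arene ring bonds, C4 and C8 each bear one hydrogen, and H4 and H8 leave as dihydrogen. Counted from the reactant at its lowest located minimum: electronic energies, gas phase, geometries from B3LYP-D3(BJ)/def2-SVP throughout. The barrier of this step: 45.7 kcal/mol at B3LYP-D3(BJ)/def2-SVP; 49.5 kcal/mol at ωB97M-V/def2-TZVP; the move, +3.8 kcal/mol. Its class, 117 steps computed alike, has a median of +3.7 kcal/mol for that change, with eight of ten from +3.2 kcal/mol to +4.0 kcal/mol: this step lies inside that span. For a next step computed alike expect the barrier at ωB97M-V/def2-TZVP within 0.5 kcal/mol of its barrier at B3LYP-D3(BJ)/def2-SVP plus the class's median: in eight of ten cases or more a counted step stayed within the allowance. If nothing is added, this step's barrier at B3LYP-D3(BJ)/def2-SVP is 3.8 kcal/mol off the one at ωB97M-V/def2-TZVP; adding the median gives 49.4 kcal/mol and leaves 0.1 kcal/mol: within the allowance. The 117 steps counted include this step.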